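Which bonds have to be made and broken in `Fc1ccccc1[C:8]#[N+:4][S-:1].Cl[C:6]#[CH:5]>>Fc1ccccc1-[c:8]1[n:4][s:1][c:6](Cl)[cH:5]1`?

As drawn, from left to right, this step is a 1,3-dipolar cycloaddition of a nitrile sulfide to an alkyne.

The bonds to make are C8-C5 and S1-C6. No bond breaks outright, and the two triple bonds C8-N4 and C5-C6 each drop to a bond of the new ring. The molecule on the left, `Fc1ccccc1[C:8]#[N+:4][S-:1]`, is a nitrile sulfide. Its carbon C8 carries a phenyl ring with a fluorine ortho to the point of attachment. Across the triple bond from C8 stands N4, with a formal positive charge, and S1 bears a formal negative charge. C8 and S1 are the two end atoms of this three-atom unit, and each of them takes up one new bond. The partner, `[CH:5]#[C:6]Cl`, is chloroacetylene, with the chlorine on C6 and the hydrogen on C5. Two orientations of the partner are possible, and the drawing has one of them: C8 bonds to the hydrogen-bearing C5, and S1 bonds to the chlorine-bearing C6. The product, `Fc1ccccc1-[c:8]1[cH:5][c:6](Cl)[s:1][n:4]1`, is an isothiazole, a neutral molecule built on a five-membered ring. The formal charges on N4 and S1 are gone from the product side, and the two molecules of the left side have become one.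

The class is one in which two molecules become one; the two reaction energies told here are taken between the separate, relaxed molecules of the two sides, as the product side's energy less the reactant side's; everything here is at B3LYP-D3(BJ)/def2-SVP in the gas phase, the geometries and harmonic frequencies too; free energies are for ideal gases at 298.15 K, each species at 1 atm. This step has an electronic reaction energy of -85.2 kcal/mol; in free energy it stands at -69.3 kcal/mol: a correction of +15.9 kcal/mol. The entropy term alone comes to +13.3 kcal/mol: the product is one molecule where two moved and turned freely, and that motion is now vibration; beside the entropy term stands +2.6 kcal/mol of zero-point energy and thermal enthalpy. For the 22,021 computed steps of whatever class in which two molecules become one, the largest with 28 non-hydrogen atoms, the corrections centre on a median of +18.1 kcal/mol, with four in five between +16.1 kcal/mol and +19.7 kcal/mol; for a step whose class is not counted, that gives: electronic reaction energy plus 18.1 kcal/mol, margin 2.0 kcal/mol. That margin comes from the classes counted, most of them cycloadditions, and does not hold for every class: many steps that join two molecules add only about 15 kcal/mol. For the 396 steps counted in this class alone the correction has a median of +17.4 kcal/mol and spans +15.9 kcal/mol to +19.4 kcal/mol in four cases of five; the step told here stands at the lower end of that range. To estimate the reaction energy in free energy of a further step of this class, add 17.4 kcal/mol to its electronic reaction energy and allow 2.0 kcal/mol (how far that range reaches from its median); the two margins come from how far the corrections scatter; the error of the level itself is in neither. Here the rule by the count of molecules yields -67.1 kcal/mol and the calculation -69.3 kcal/mol: a gap of 2.2 kcal/mol, outside that rule's margin of 2.0 kcal/mol. The class's rule yields -85.2 kcal/mol plus 17.4 kcal/mol, that is -67.8 kcal/mol, and leaves 1.5 kcal/mol to the computed -69.3 kcal/mol: inside the class's margin of 2.0 kcal/mol; the nearer estimate is the class's.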